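`O=[S@:1]1[CH2:9][CH:4]=[CH:8][C@@H:2](c2ccc(F)cc2)[O:6]1>>O=[S:1]=[O:6].Fc1ccc(/[CH:2]=[CH:8]\[CH:4]=[CH2:9])cc1`

`O=[N+]([O-])c1cccc([C@H:2]2[CH:8]=[CH:4][CH2:9][S@@:1](=O)[O:6]2)c1>>O=[N+]([O-])c1cccc(/[CH:2]=[CH:8]\[CH:4]=[CH2:9])c1.O=[S:1]=[O:6]`

One class holds both reactions shown: taken from left to right as drawn, either one is a retro-hetero-Diels-Alder loss of sulfur dioxide from a sultine to a diene.

One thing separates the two structures: the aryl group on C2, which is 4-fluorophenyl in the 4-fluorophenyl member and 3-nitrophenyl in the 3-nitrophenyl member. On the left-hand side of each reaction stands one molecule, a six-membered ring closed by the atoms S1, C9, C4, C8, C2 and O6, with a second oxygen on S1 outside the ring and a double bond between C4 and C8. On the right-hand side stand two molecules: sulfur dioxide, made up of S1, O6 and that second oxygen, and an open chain of four carbons, C2, C8, C4 and C9, with the aryl group at the C2 end and a methylene end at C9. Both reactions change the same bonds. C9-S1 and C2-O6 break, and the ring is gone. C9-C4 rises to a double bond, C8-C2 rises to a double bond and O6-S1 rises to a double bond, while C4-C8 drops to a single bond. The new C8-C2 double bond is drawn cis, with the aryl group and C4 on the same side. On both sides of each reaction the changed group is bound directly to C2, an atom whose bonds change. Its substituent lies further off: in the 4-fluorophenyl member the fluorine stands three ring bonds from the aryl carbon bound to C2, and in the 3-nitrophenyl member the nitro group stands two ring bonds from that carbon.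

The structures of reactants and products were optimised once, at B3LYP-D3(BJ)/def2-SVP, and both levels use them; the reaction energies compared are electronic ones, for the gas phase; lower means further towards the negative; at 1.0 kcal/mol or less apart, two reaction energies are too close to call; either member's reaction energy is a difference between the separate, relaxed molecules of the two sides: right-hand side less left-hand side.

At B3LYP/def2-SVP the 4-fluorophenyl member shows a reaction energy of 5.6 kcal/mol, the 3-nitrophenyl member one of 4.4 kcal/mol: the 3-nitrophenyl member is lower in reaction energy by 1.2 kcal/mol.

The 4-fluorophenyl member has a reaction energy of 13.2 kcal/mol at B3LYP-D3(BJ)/def2-SVP, the 3-nitrophenyl member one of 12.2 kcal/mol: a difference of 1.0 kcal/mol, too close to call.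

On paper, the 3-nitrophenyl member's reaction forwards and the 4-fluorophenyl member's backwards add up to an exchange, whose energy is the 3-nitrophenyl member's reaction energy less the 4-fluorophenyl member's.

The shifts from B3LYP/def2-SVP to B3LYP-D3(BJ)/def2-SVP are +7.6 kcal/mol (the 4-fluorophenyl member) and +7.8 kcal/mol (the 3-nitrophenyl member): the difference goes from -1.2 kcal/mol to -1.0 kcal/mol, a change of 0.2 kcal/mol.

From 221 reactions of this class 240 pairs were formed and counted: signs aside, the median is 7.8 kcal/mol for a reaction energy's shift and 0.2 kcal/mol for a difference's change, and 0.8 kcal/mol bounds the change in eight pairs out of ten; 129 pairs can be ranked at B3LYP/def2-SVP, and at B3LYP-D3(BJ)/def2-SVP the ranking is unchanged in 121, reversed in none and lost, as too close, in 8; this pair is part of that count.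

For a pair of the class that was not counted, carry the difference at B3LYP/def2-SVP over unchanged; eight times out of ten the difference at B3LYP-D3(BJ)/def2-SVP lies within 0.8 kcal/mol of that; in 121 of the 129 ranked pairs the lower member stays the same; for a single reaction energy the median shift is 7.8 kcal/mol, two times the difference's 0.2 kcal/mol or more; the 0.8 kcal/mol reflects how the differences scatter, not how accurate either level is.

For this pair the rule is off by 0.2 kcal/mol, a miss within the 0.8 kcal/mol that covers eight pairs in ten; the 3-nitrophenyl member lies lower at B3LYP/def2-SVP, while at B3LYP-D3(BJ)/def2-SVP no lower member can be named.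

How often such an estimate holds was counted on some computed cases of the class; for further cases it may hold less often.

The def2-SVP basis is too small for the bonds of oxidised sulfur. With the geometries unchanged, a better level, ωB97M-V/def2-TZVP, gives reaction energies of +8.0 kcal/mol for the 4-fluorophenyl member and +7.0 kcal/mol for the 3-nitrophenyl member.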